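Which groups sit on the reacting atoms? The step as drawn is `N#Cc1ccc([C:6]2=[C:8](C#N)[C@@H:4]3O[C@H:7]2[CH:5]=[CH:3]3)cc1>>N#Cc1ccc([C:6]#[C:8]C#N)cc1.o1[cH:7][cH:5][cH:3][cH:4]1`. C6 carries a phenyl ring with a cyano group para to its link, and C8, the neighbour of C6, carries a cyano group of its own. C6 and C8 share a double bond. C7 stands next to C6 and C4 stands next to C8, each with one hydrogen, and a single oxygen atom links the two. C5 and C3 each carry one hydrogen and share the second double bond of the bicycle.

What is the skeleton? The carbon ring runs C7, C6, C8, C4, C3, C5 and has six members. The oxygen atom links C4 to C7 and so divides this ring into two five-membered rings, one holding C6 and C8, the other holding C5 and C3.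

Which bonds have to change? The right side of the arrow holds a furan and an alkyne. Two bonds break, C7-C6 and C4-C8, and none forms. The oxygen atom stays on C4 and C7. C7-C5 rises to a double bond, C3-C4 rises to a double bond, C5-C3 drops to a single bond, and C8-C6 rises to a triple bond. No hydrogen moves, and no bond of the phenyl ring or of either cyano group stands among those that change. Read from right to left, the drawing is furan adding across the triple bond, so the step here is the reverse, a retro-Diels-Alder reaction.

Where do the substituents end up? Both stay on the alkyne, the para-cyanophenyl ring on C6 and the cyano group on C8. The furan comes away bare, with one hydrogen on each of C7, C5, C3 and C4.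

What does it take to part the bicycle into these two molecules?

No structure was relaxed in a solvent: each number there rests on single points at the gas-phase geometries and is set against the gas phase; energies are electronic, at B3LYP-D3(BJ)/def2-SVP, the barrier counted from the minimum at the reactant end of the path; 0.5 kcal/mol or less counts as about the same.

For this step the calculation gives a barrier of 32.7 kcal/mol in the gas phase.

The conductor-like model lowers the barrier by 0.7 kcal/mol in acetonitrile and lowers it by 0.3 kcal/mol in toluene: the second counts as about the same as in the gas phase.

SMD lowers the barrier by 0.1 kcal/mol in acetonitrile and raises it by 0.2 kcal/mol in toluene: both count as about the same as in the gas phase.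

The two continuum models part most for acetonitrile: SMD gives a barrier 0.6 kcal/mol higher than the conductor-like model.

By charge is meant the IAO charge.

The labelled atoms are C3, C4, C5, C6, C7 and C8, the carbons of the carbon ring as drawn: C7-C6 and C4-C8 break, C7-C5 and C3-C4 rise to double bonds, C5-C3 drops to a single bond and C8-C6 rises to a triple bond.

The labelled atoms bear about as much charge, whatever its sign, at the transition state as at the reactant end of the path.

Take 100 steps computed alike whose labelled atoms bear about as much charge, signs aside, at the transition state: acetonitrile in the conductor-like model lowers the barrier in 46 of them, leaves it about the same in 36 and raises it in 18; this step is among the 46 with the lower barrier; in SMD acetonitrile leaves this step's barrier about the same.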